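On the left of `c1ccc([C:8]#[N+:1][S-:4])cc1.COCC[C:5]#[CH:7]>>COCC[c:5]1[c:8](-c2ccccc2)[n:1][s:4][cH:7]1`, C8 carries a phenyl ring and is bound to N1, which bears the formal positive charge, while S4 at the end of that chain bears the formal negative charge. The alkyne has two different ends: C5 carries a methoxyethyl chain and C7 carries one hydrogen. Two bonds form, C8-C5 and S4-C7, so the phenyl-bearing carbon comes to stand next to the chain-bearing carbon, and sulfur is joined to the carbon with the hydrogen. The product is a five-membered ring of one sulfur, one nitrogen and three carbons. C8-N1 and C5-C7 are drawn triple on the left and stand in that ring on the right. The step drawn here, read from left to right, is a 1,3-dipolar cycloaddition of a nitrile sulfide to an alkyne.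

How high is the saddle point between these structures, and how far does that number differ from level to level? The level is B3LYP-D3(BJ)/def2-SVP in the gas phase, the energies are given in electronic energy and a barrier is counted from the separated molecules, unless something else is named. The saddle point and the minima on both sides were optimised at B3LYP-D3(BJ)/def2-SVP, and each other level named below is a single point on those structures. For this step, the calculation gives an 8.6 kcal/mol barrier at B3LYP-D3(BJ)/def2-SVP in the gas phase, in electronic energy, above the separated molecules. The balance between the two sides comes to a reaction energy of -78.8 kcal/mol at B3LYP-D3(BJ)/def2-SVP in the gas phase, in electronic energy, between the separate, relaxed molecules of the two sides.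

Take B3LYP/6-31G(d) next, the level whose name opens in the same way. The step there has a 19.7 kcal/mol barrier at B3LYP/6-31G(d)//B3LYP-D3(BJ)/def2-SVP in the gas phase, in electronic energy, above the separated molecules. Its balance between the two sides is a reaction energy of -69.4 kcal/mol at B3LYP/6-31G(d)//B3LYP-D3(BJ)/def2-SVP in the gas phase, in electronic energy, between the separate, relaxed molecules of the two sides. Going from B3LYP-D3(BJ)/def2-SVP to B3LYP/6-31G(d)//B3LYP-D3(BJ)/def2-SVP, in electronic energy in the gas phase, raises the barrier, counted from the separated molecules, by 11.1 kcal/mol.

What does PBE0-D3(BJ)/def2-TZVP give for the same structures? The computed step has a 10.4 kcal/mol barrier at PBE0-D3(BJ)/def2-TZVP//B3LYP-D3(BJ)/def2-SVP in the gas phase, in electronic energy, above the separated molecules. Across the whole step there is a reaction energy of -87.0 kcal/mol at PBE0-D3(BJ)/def2-TZVP//B3LYP-D3(BJ)/def2-SVP in the gas phase, in electronic energy, between the separate, relaxed molecules of the two sides. Going from B3LYP-D3(BJ)/def2-SVP to PBE0-D3(BJ)/def2-TZVP//B3LYP-D3(BJ)/def2-SVP, in electronic energy in the gas phase, raises the barrier, counted from the separated molecules, by 1.8 kcal/mol.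

How high is the saddle point at ωB97X-D/def2-SVP, which keeps the basis set of the level of the geometry? This single point yields an 11.5 kcal/mol barrier at ωB97X-D/def2-SVP//B3LYP-D3(BJ)/def2-SVP in the gas phase, in electronic energy, above the separated molecules. For the two sides it yields a reaction energy of -85.8 kcal/mol at ωB97X-D/def2-SVP//B3LYP-D3(BJ)/def2-SVP in the gas phase, in electronic energy, between the separate, relaxed molecules of the two sides. Going from B3LYP-D3(BJ)/def2-SVP to ωB97X-D/def2-SVP//B3LYP-D3(BJ)/def2-SVP, in electronic energy in the gas phase, raises the barrier, counted from the separated molecules, by 2.9 kcal/mol.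

One level remains, M06-2X/6-311+G(d,p). Here the step has a 13.3 kcal/mol barrier at M06-2X/6-311+G(d,p)//B3LYP-D3(BJ)/def2-SVP in the gas phase, in electronic energy, above the separated molecules. The two sides are separated by a reaction energy of -76.5 kcal/mol at M06-2X/6-311+G(d,p)//B3LYP-D3(BJ)/def2-SVP in the gas phase, in electronic energy, between the separate, relaxed molecules of the two sides. Going from B3LYP-D3(BJ)/def2-SVP to M06-2X/6-311+G(d,p)//B3LYP-D3(BJ)/def2-SVP, in electronic energy in the gas phase, raises the barrier, counted from the separated molecules, by 4.7 kcal/mol.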